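Bonds to make and break, with the labels from `[BH3-:7][NH3+:1].C1CC1[CH:6]=[O:3]>>[BH2:7][NH2:1].C1CC1[CH2:6][OH:3]`: H1-O3 and H7-C6 form, H1-N1 and B7-H7 break.

The step drawn here, read from left to right, is a transfer of two hydrogens from an amine borane to a carbonyl group.

The left-hand molecule is ammonia borane, the parent amine borane: boron B7 and nitrogen N1 joined by one bond, with three hydrogens on each of the two atoms. B7 carries the formal minus charge, N1 the formal plus. Of those six hydrogens, two are named here for the atoms they start on: H7 on B7 and H1 on N1. Neither B7 nor N1 has any substituent apart from hydrogen.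

The partner is an aldehyde. Its carbonyl carbon C6 bears one hydrogen, the double bond to O3, and a single bond to a ring carbon. O3 has no hydrogen on it and no other neighbour. The ring is a cyclopropane, three carbons, drawn unchanged on both sides of the arrow.

Now the pairing. H7 goes from boron B7 to carbon C6, and H1 goes from nitrogen N1 to oxygen O3. One hydrogen leaves each end of the B7-N1 unit, and one arrives at each end of the carbonyl group, where C6-O3 drops to a single bond.

Out come cyclopropylmethanol, in which C6 bears the former H7 beside its original hydrogen and O3 bears the former H1 as a hydroxyl group, and aminoborane, neutral as drawn, with two hydrogens on B7 and two on N1.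

On geometries from B3LYP-D3(BJ)/def2-SVP throughout: electronic energies in the gas phase, with barriers from the separated molecules.

+2.6 kcal/mol: by so much this step's barrier moves from B3LYP-D3(BJ)/def2-SVP, 2.3 kcal/mol, to B3LYP-D3(BJ)/def2-TZVP, 4.9 kcal/mol.

In its class, 41 steps computed alike, the same change comes to +3.6 kcal/mol in the median and to between +3.1 kcal/mol and +4.0 kcal/mol in eight of ten: this step lies under the lower end of that span.

Add the class's median to a barrier at B3LYP-D3(BJ)/def2-SVP: in eight of ten or more of these steps the sum lay within 0.5 kcal/mol of the barrier at B3LYP-D3(BJ)/def2-TZVP; on a next step of the class allow for as much.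

This step's own sum, 5.9 kcal/mol, misses its barrier at B3LYP-D3(BJ)/def2-TZVP by 1.0 kcal/mol: more than the allowance; taken as it is, the barrier at B3LYP-D3(BJ)/def2-SVP misses that at B3LYP-D3(BJ)/def2-TZVP by 2.6 kcal/mol; this step is one of the 41 steps counted.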